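`c1ccc([C:6](=[O:1])[SiH3:4])cc1`

A phenyl ring and a silyl group, with three hydrogens on its silicon, both sit on the carbonyl carbon C6, and O1 is the carbonyl oxygen, double-bonded to C6 and bearing nothing else. The whole step is `c1ccc([C:6](=[O:1])[SiH3:4])cc1>>c1ccc([C:6][O:1][SiH3:4])cc1`. As drawn, from left to right, this step is a 1,2-shift of silicon from carbon to oxygen in an acylsilane.

The reactant carries no formal charge on any atom. C6 has three neighbours: O1, Si4 and the ipso carbon of the phenyl ring. Si4 has four neighbours, namely C6 and its three hydrogens. O1 and Si4 are both attached to C6 and share no bond in the reactant, so the path from oxygen to silicon runs through carbon. The phenyl ring has six carbons, five hydrogens and one substituent. Both sides of the arrow hold the same atoms, and no second molecule takes part.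

Three bonds change. Si4-C6 breaks, Si4-O1 forms as a new bond, and C6-O1 drops to a single bond. No hydrogen changes its atom, and no ring forms or opens in this step. The product is a siloxycarbene: Si4 now bears O1 in place of C6, O1 bears two single bonds, to C6 and Si4, and C6 is left with two neighbours, O1 and the phenyl ring.

On geometries from B3LYP-D3(BJ)/def2-SVP throughout: electronic energies in the gas phase, with barriers from the reactant at its lowest located minimum. The barrier of this step: 33.6 kcal/mol at B3LYP/def2-SVP; 35.0 kcal/mol at B3LYP-D3(BJ)/def2-SVP; the move, +1.4 kcal/mol. For that change the class's median is +1.4 kcal/mol over 43 steps computed alike; eight of ten lie between +0.5 kcal/mol and +2.1 kcal/mol; this step lies inside that span. For a next step of this class computed alike: add the class's median to the barrier at B3LYP/def2-SVP and allow for 0.9 kcal/mol: in eight of ten or more of these steps the sum lay that near the barrier at B3LYP-D3(BJ)/def2-SVP. On this step itself 33.6 kcal/mol with the median added gives 35.0 kcal/mol, 0.0 kcal/mol from the 35.0 kcal/mol at B3LYP-D3(BJ)/def2-SVP: within that allowance; with nothing added the two barriers lie 1.4 kcal/mol apart; this step is one of the 43 steps counted.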